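`COc1ccc([C:6](=O)[O:7]/[C:1](C)=[N:4]/C)cc1>>COc1ccc([C:6](=O)[N:4](C)[C:1](C)=[O:7])cc1`

`CC(C)C[C:6](=O)[O:7]/[C:1](C)=[N:4]/C>>CC(C)C[C:6](=O)[N:4](C)[C:1](C)=[O:7]`

Taken from left to right as drawn, each of the two reactions is a Mumm rearrangement.

The two reactions differ in the group on C6: the 4-methoxyphenyl member has a 4-methoxyphenyl group there, and the isobutyl member has an isobutyl group. On the left-hand side of each reaction stands one molecule, in which the carbonyl carbon C6 is joined through O7 to C1. C1 carries a methyl group and a double bond to N4, and N4 carries a methyl group of its own. On the right-hand side stands one molecule again, in which N4 is bonded to three carbons: C6, C1 and its methyl carbon. C1 is now a carbonyl carbon, with O7 as its oxygen.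

In both reactions the N4-C6 bond forms and the O7-C6 bond breaks. The C1-O7 bond rises to a double bond, and the C1-N4 bond drops to a single bond.

The changed group stands directly on C6 on both sides, and C6 is an atom whose bonds change. On the left-hand side it is attached to the carbon that is bonded to O7, and on the right-hand side to the carbon that is bonded to N4. In the 4-methoxyphenyl member a ring carbon is the attached atom, with the methoxy group at the opposite end of the ring. In the isobutyl member a methylene carbon is the attached atom, and the branching carbon stands next to it.

The level B3LYP-D3(BJ)/def2-SVP and electronic energy are common to the four reaction energies; both reaction energies are defined alike: the difference between the reactant and the product, each at its lowest located minimum, with the left-hand side subtracted; the four numbers rest on the structures optimised in the gas phase; reaction energies are ranked with their signs, the more negative being the lower, and not ranked at 1.0 kcal/mol or less apart.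

Taken in the gas phase, the reaction energy is -15.8 kcal/mol in the 4-methoxyphenyl member's case and -18.5 kcal/mol in the isobutyl member's, so that the isobutyl member lies 2.7 kcal/mol lower.

In a conductor-like polarizable continuum model of acetonitrile, -16.3 kcal/mol is computed as the reaction energy of the 4-methoxyphenyl member, -18.6 kcal/mol as that of the isobutyl member: a difference of 2.3 kcal/mol, and the isobutyl member lies lower.

The difference, the isobutyl member's reaction energy less the 4-methoxyphenyl member's, is itself a reaction energy: that of a formal exchange, the isobutyl member's reaction run forwards and the 4-methoxyphenyl member's run backwards.

On going from the gas phase to the conductor-like model of acetonitrile the reaction energy of the 4-methoxyphenyl member shifts by -0.5 kcal/mol, the one of the isobutyl member by -0.1 kcal/mol; with its sign, the difference is -2.7 kcal/mol before and -2.3 kcal/mol after the change, 0.4 kcal/mol apart.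

The count for this class covers 141 pairs built from 117 reactions: a reaction energy shifts by 0.9 kcal/mol in the median, a difference by 0.7 kcal/mol (sizes only); eight in ten differences change by 1.1 kcal/mol at most; ranking is possible in the gas phase for 100 pairs: in the conductor-like model of acetonitrile the ranking comes out the same in 96, opposite in none, too close to call in 4; the pairs counted for the class include this pair.

Looking ahead to the next pair of this class, carry the difference in the gas phase over unchanged; eight times out of ten the difference in the conductor-like model of acetonitrile lies within 1.1 kcal/mol of that; the lower member stays the lower in 96 of 100 pairs that can be ranked; single reaction energies are shifted more, but less than twice as much: 0.9 kcal/mol against 0.7 kcal/mol in the median; the counts compare one setting with the other and give no verdict on the continuum model.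

This pair's own difference changes by 0.4 kcal/mol between the two settings, within the rule's 1.1 kcal/mol; the ranking is the same both times: the isobutyl member lies lower in the gas phase and in the conductor-like model of acetonitrile.

How often such an estimate holds was counted on some computed cases of the class; for further cases it may hold less often.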